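Which bonds have to be made and broken in `Cl[C:6]#[N+:1][N-:7]c1ccccc1.C[C:2]#[C:9]C=O>>C[c:2]1[n:7](-c2ccccc2)[n:1][c:6](Cl)[c:9]1C=O`, and between which labelled atoms?

As drawn, from left to right, this step is a 1,3-dipolar cycloaddition of a nitrile imine to an alkyne.

Two bonds form: C6-C9 and N7-C2. No bond breaks. C6-N1, drawn as a triple bond in the nitrile imine, drops to a ring bond, and C9-C2, drawn as a triple bond in the alkyne, drops to a ring bond as well. The third bond on the list of changes is N1-N7, which links the same two nitrogen atoms on both sides of the arrow.

What do the reacting atoms of the nitrile imine carry? In `Cl[C:6]#[N+:1][N-:7]c1ccccc1`, C6 bears the chlorine atom and is otherwise joined only to N1. N1 carries the formal positive charge and is linked to N7. N7 carries the formal negative charge and bears the phenyl group. The three atoms C6, N1 and N7 form an open chain, with C6 and N7 at its ends.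

What do the reacting atoms of the alkyne carry? In `C[C:2]#[C:9]C=O`, C2 bears the methyl group and C9 bears the aldehyde group. Neither of these two carbon atoms has a hydrogen atom.

What is new in `Cc1c(C=O)c(Cl)nn1-c1ccccc1`? A five-membered ring of two adjacent nitrogen atoms and three carbon atoms closes through the two new bonds, and both formal charges are gone. The methyl and phenyl groups now stand on neighbouring ring atoms, as do the chlorine atom and the aldehyde group.

Counted from the complex of the two partners: electronic energies, gas phase, geometries from B3LYP-D3(BJ)/def2-SVP throughout. At B3LYP-D3(BJ)/def2-SVP the saddle point lies 0.4 kcal/mol below the separated molecules and above the complex to which they first bind, 6.8 kcal/mol below them: the barriers here count from that complex. The depth of the complex is no sharp number here: in a double-zeta basis close partners borrow each other's basis functions, and that lowers both the complex and the transition state by a few kcal/mol against the separated molecules.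

At B3LYP-D3(BJ)/def2-SVP this step's barrier is 6.4 kcal/mol, at ωB97M-V/def2-TZVP 8.4 kcal/mol: a move by +2.0 kcal/mol. The 153 steps of its class computed alike show +1.8 kcal/mol in the median for that change, eight of ten between +0.7 kcal/mol and +2.9 kcal/mol: this step lies inside that span. For a next step of this class computed alike: add the class's median to the barrier at B3LYP-D3(BJ)/def2-SVP and allow for 1.1 kcal/mol: in eight of ten or more of these steps the sum lay that near the barrier at ωB97M-V/def2-TZVP. For this step too the sum came within the allowance: 8.2 kcal/mol, 0.2 kcal/mol from its barrier at ωB97M-V/def2-TZVP; without the median added the miss is 2.0 kcal/mol; this step is one of the 153 steps counted.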